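Which bonds have to be made and broken in `CCc1cnc[c:2]([N:7]=[N+:6]=[N-:5])[n:9]1>>CCc1cnc[c:2]2[n:7][n:6][n:5][n:9]12`? One bond forms, N9-N5, and no bond breaks as drawn. The ring nitrogen N9 is bonded to C2, and C2 carries the chain N7, N6, N5, so the new bond closes a ring. The step drawn here, read from left to right, is an azide-tetrazole ring closure.

This step has one saddle point, yet how many numbers can be quoted as its barrier? A sceptic asks what has to be known before any figure means anything: which kind of energy, counted from where, at which level and in which medium? Here the level is ωB97M-V/def2-TZVP//B3LYP-D3(BJ)/def2-SVP in the gas phase, energies are told in electronic energy and a barrier is measured from the reactant at its lowest located minimum, save where something else is named.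

So how high is the saddle point? The climb to it comes to a 20.3 kcal/mol barrier at ωB97M-V/def2-TZVP//B3LYP-D3(BJ)/def2-SVP in the gas phase, in electronic energy, above the reactant at its lowest located minimum.

What happens once the molecule vibrates? Zero-point energy enters next, and the barrier stands at a 19.8 kcal/mol barrier at ωB97M-V/def2-TZVP//B3LYP-D3(BJ)/def2-SVP in the gas phase, in electronic energy with zero-point energy, above the reactant at its lowest located minimum. As a check, going from electronic energy to electronic energy with zero-point energy at B3LYP-D3(BJ)/def2-SVP in the gas phase moves the barrier, counted from the reactant at its lowest located minimum, by 0.5 kcal/mol: the two values count as about the same.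

And enthalpy? It places the same saddle point at a 19.1 kcal/mol barrier at ωB97M-V/def2-TZVP//B3LYP-D3(BJ)/def2-SVP in the gas phase, in enthalpy, above the reactant at its lowest located minimum. The check here runs the same way: going from electronic energy to enthalpy at B3LYP-D3(BJ)/def2-SVP in the gas phase lowers the barrier, counted from the reactant at its lowest located minimum, by 1.2 kcal/mol.

A free energy asks for further choices, and each one has to be named. With harmonic modes, the calculation has a 20.9 kcal/mol barrier at ωB97M-V/def2-TZVP//B3LYP-D3(BJ)/def2-SVP in the gas phase, in free energy (harmonic, 1 atm), above the reactant at its lowest located minimum. The matching check is plain: going from electronic energy to free energy (harmonic, 1 atm) at B3LYP-D3(BJ)/def2-SVP in the gas phase moves the barrier, counted from the reactant at its lowest located minimum, by 0.6 kcal/mol: the two values count as about the same.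

What of the low modes? Treated after Grimme, they give a 20.6 kcal/mol barrier at ωB97M-V/def2-TZVP//B3LYP-D3(BJ)/def2-SVP in the gas phase, in free energy (low modes after Grimme, 1 atm), above the reactant at its lowest located minimum. Once again, going from electronic energy to free energy (low modes after Grimme, 1 atm) at B3LYP-D3(BJ)/def2-SVP in the gas phase moves the barrier, counted from the reactant at its lowest located minimum, by 0.3 kcal/mol: the two values count as about the same.

One choice is still open. The standard state of a free energy for a dissolved species is the reference concentration or pressure at which that free energy is quoted. On the molar scale, the harmonic treatment gives a 20.9 kcal/mol barrier at ωB97M-V/def2-TZVP//B3LYP-D3(BJ)/def2-SVP in the gas phase, in free energy (harmonic, 1 M), above the reactant at its lowest located minimum. The Grimme treatment on that scale gives a 20.6 kcal/mol barrier at ωB97M-V/def2-TZVP//B3LYP-D3(BJ)/def2-SVP in the gas phase, in free energy (low modes after Grimme, 1 M), above the reactant at its lowest located minimum.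

Do the same geometries give the same height at other levels? Keeping the structures of the saddle point and of the minima on both sides as B3LYP-D3(BJ)/def2-SVP gave them, the barrier in electronic energy above the reactant at its lowest located minimum in the gas phase is 20.5 kcal/mol at B3LYP-D3(BJ)/def2-SVP, 17.4 kcal/mol at B3LYP-D3(BJ)/6-31G(d), 23.5 kcal/mol at M06-2X/def2-TZVP, 19.8 kcal/mol at PBE0-D3(BJ)/def2-TZVP and 20.3 kcal/mol at ωB97M-V/def2-TZVP.

Each of these can be set against the level of the geometries. To begin with, going from B3LYP-D3(BJ)/def2-SVP to B3LYP-D3(BJ)/6-31G(d)//B3LYP-D3(BJ)/def2-SVP, in electronic energy in the gas phase, lowers the barrier, counted from the reactant at its lowest located minimum, by 3.1 kcal/mol. Next, going from B3LYP-D3(BJ)/def2-SVP to M06-2X/def2-TZVP//B3LYP-D3(BJ)/def2-SVP, in electronic energy in the gas phase, raises the barrier, counted from the reactant at its lowest located minimum, by 3.0 kcal/mol. Then, going from B3LYP-D3(BJ)/def2-SVP to PBE0-D3(BJ)/def2-TZVP//B3LYP-D3(BJ)/def2-SVP, in electronic energy in the gas phase, moves the barrier, counted from the reactant at its lowest located minimum, by 0.7 kcal/mol: the two values count as about the same.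

What does a surrounding continuum do to the climb? For the first solvent, at B3LYP-D3(BJ)/def2-SVP, in electronic energy, a conductor-like polarizable continuum model of acetonitrile in place of the gas phase lowers the barrier, counted from the reactant at its lowest located minimum, by 1.2 kcal/mol, and at B3LYP-D3(BJ)/def2-SVP, in electronic energy, the SMD (solvation model based on density) continuum model of acetonitrile in place of the gas phase lowers the barrier, counted from the reactant at its lowest located minimum, by 2.1 kcal/mol. For the second solvent, at B3LYP-D3(BJ)/def2-SVP, in electronic energy, a conductor-like polarizable continuum model of toluene in place of the gas phase moves the barrier, counted from the reactant at its lowest located minimum, by 0.6 kcal/mol: the two values count as about the same, and at B3LYP-D3(BJ)/def2-SVP, in electronic energy, the SMD (solvation model based on density) continuum model of toluene in place of the gas phase lowers the barrier, counted from the reactant at its lowest located minimum, by 1.3 kcal/mol.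

Where does the step lead? The ring closure shows a reaction energy of 1.1 kcal/mol at B3LYP-D3(BJ)/def2-SVP in the gas phase, in electronic energy, between the minima at the two ends of the path. It also shows a reaction energy of -4.4 kcal/mol at ωB97M-V/def2-TZVP//B3LYP-D3(BJ)/def2-SVP in the gas phase, in electronic energy, between the minima at the two ends of the path.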